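The forecaster had before it the two drawn molecules, the bonds that change, and the level and medium at which the answer was wanted; no energy, length or bond order was available to it. As to the molecules, partner A is `C[C:3]#[N+:8][O-:7]`, which bears C3, O7 and N8, and partner B is `O=C1C=CC(=O)[C:1](F)=[CH:9]1`, which bears C1 and C9. The drawn reaction is `C[C:3]#[N+:8][O-:7].O=C1C=CC(=O)[CH:9]=[C:1]1F>>C[C:3]1=[N:8][O:7][C@H:9]2C(=O)C=CC(=O)[C@@:1]12F`. In partner A a methyl group sits on C3, and the chain runs from C3 through N8, drawn with a positive formal charge, to O7, drawn with a negative one. In partner B the double bond C1-C9 belongs to a six-membered ring with two carbonyl groups, C1 carries the fluorine and C9 a hydrogen. C3-C1 forms and O7-C9 forms, so a new ring of five atoms is fused onto the six-membered one. No drawn bond breaks.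

From these structures the forecaster reasoned that the two carbonyl groups and the fluorine should make the reacting double bond a strong acceptor. It reasoned that the carbon end of partner A should act as a mild nucleophile (probably a mistake, since the nucleophilic end of a nitrile oxide is the oxygen), so that donation from partner A into the empty orbital of partner B would be the main interaction. On C3-C1 the forecaster expected the closer contact at the saddle point, since in the forecaster's view C1 should be the more electrophilic terminus. The oxygen end was expected to stay farther from the unsubstituted C9. The forecaster argued that a good acceptor, already paired with its partner in a complex, should face a barrier on the low side for this kind of ring closure. It reasoned further that an activated alkene and a strongly energy-releasing closure should put the transition state at an early position, with the new bonds still long.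

The optimised saddle point joins the reacting atoms in a ring of five atoms and has a single imaginary frequency of 462i cm-1. The carbon-carbon contact comes first in this account: the structure shows C3-C1 measuring 2.09 Å at the transition state. The forecast of 2.15 Å for C3-C1 came out 0.06 Å too long, which counts as a hit. For reference, the finished ring has C3-C1 measuring 1.52 Å at the product end of the path. The carbon-oxygen contact is the second geometric item, and the calculation finds O7-C9 measuring 2.20 Å at the transition state. On this distance, the forecast of 2.45 Å for O7-C9 came out 0.25 Å too long. The product end of the path has O7-C9 measuring 1.45 Å at the product end of the path.

How much bonding these distances carry is a separate question and needs a definition: the bond orders are of Wiberg's kind, in the IAO basis and the charges are IAO charges, at B3LYP-D3(BJ)/def2-SVP. At the saddle point, C3-C1 has covered 37% of the way to its product bond order at the transition state, and O7-C9 has covered 30% of the way to its product bond order. The average is stated directly: the two forming bonds have made 34% of their change in bond order on average. Regarding the position of the saddle point along the path, the blind forecast that the transition state would be early holds: the transition state is early.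

The orbital energies of the separate partners belong to the same discussion, and here the gap from the HOMO of partner A to the LUMO of partner B at B3LYP-D3(BJ)/def2-SVP, 3.0 eV, is smaller than the gap from the HOMO of partner B to the LUMO of partner A at B3LYP-D3(BJ)/def2-SVP, 8.6 eV.

What remains is the height of the saddle point. The convention for the energies is as follows: the level is ωB97M-V/def2-TZVP//B3LYP-D3(BJ)/def2-SVP in the gas phase and the energies are given in electronic energy, unless something else is named; a barrier is counted from the complex of the two partners. The overall change is a reaction energy of -30.6 kcal/mol in electronic energy between the minima at the two ends of the path at ωB97M-V/def2-TZVP//B3LYP-D3(BJ)/def2-SVP in the gas phase. The climb from the paired reactants amounts to a 19.8 kcal/mol barrier in electronic energy above the complex of the two partners at ωB97M-V/def2-TZVP//B3LYP-D3(BJ)/def2-SVP in the gas phase. The blind forecast of 14.0 kcal/mol for the barrier in electronic energy above the complex of the two partners at ωB97M-V/def2-TZVP//B3LYP-D3(BJ)/def2-SVP in the gas phase came out 5.8 kcal/mol too low.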